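`c1ccc(C[C@H:5]2[CH:9]=[CH:1][CH2:3]2)cc1>>c1ccc(C/[CH:5]=[CH:9]/[CH:1]=[CH2:3])cc1`

`COc1cccc([C@@H:5]2[CH:9]=[CH:1][CH2:3]2)c1>>COc1cccc(/[CH:5]=[CH:9]/[CH:1]=[CH2:3])c1`

Taken from left to right as drawn, the one reaction is an electrocyclic ring opening of a cyclobutene and so is the other.

Both the benzyl member and the 3-methoxyphenyl member have a cyclobutene on the left-hand side, a four-membered carbon ring with one double bond and one substituted ring carbon, and on the right-hand side an open-chain diene that carries the substituent at one end. In the ring, C5 is bonded to C9, C9 to C1 by the double bond, C1 to C3, and C3 to C5; C5 bears the group and C3 is a methylene carbon. In the diene, the same four carbons form the chain C5, C9, C1, C3, with C3 as the terminal methylene and the C5-C9 double bond drawn trans. In both reactions the C5-C3 bond breaks, C5-C9 rises to a double bond, C1-C3 rises to a double bond, and C9-C1 drops to a single bond. The one group that is changed stands on C5, an atom whose bonds change, on each side of both reactions. In the benzyl member, a single methylene carbon stands between C5 and the phenyl ring. In the 3-methoxyphenyl member, the benzene ring stands directly on C5, and its methoxy group sits at the meta position of that ring, further off from the atoms whose bonds change.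

The same structures, those optimised in the gas phase, are used in both media; lower means further towards the negative; at 1.0 kcal/mol or less apart, two reaction energies are too close to call; one definition serves both members: right-hand side less left-hand side, taken between the reactant and the product, each at its lowest located minimum; the level B3LYP-D3(BJ)/def2-SVP and electronic energy are common to the four reaction energies. In the gas phase the reaction energy of the benzyl member is -12.9 kcal/mol and that of the 3-methoxyphenyl member -16.9 kcal/mol; the 3-methoxyphenyl member's reaction energy is the lower of the two, by 4.0 kcal/mol. The benzyl member's reaction energy in a conductor-like polarizable continuum model of acetonitrile amounts to -13.7 kcal/mol, the 3-methoxyphenyl member's to -18.0 kcal/mol: the 3-methoxyphenyl member is lower in reaction energy by 4.3 kcal/mol. Subtracting the benzyl member's reaction energy from the 3-methoxyphenyl member's gives the energy of a formal exchange: the 3-methoxyphenyl member's reaction forwards, the benzyl member's backwards. From the gas phase to the conductor-like model of acetonitrile, -0.8 kcal/mol is the shift of the benzyl member's reaction energy and -1.1 kcal/mol that of the 3-methoxyphenyl member's; with its sign, the difference is -4.0 kcal/mol before and -4.3 kcal/mol after the change, 0.3 kcal/mol apart. The count for this class covers 177 pairs built from 120 reactions: one reaction energy shifts by 0.6 kcal/mol and a pair's difference by 0.3 kcal/mol (median sizes); in eight pairs out of ten the difference changes by 0.7 kcal/mol at most; a lower member can be named in the gas phase in 114 pairs: in the conductor-like model of acetonitrile the same member is lower in 107, the other in none, and the call is too close in 7; this pair was itself counted. For a pair of the class that was not counted, no correction is applied: the difference in the gas phase is taken over in the conductor-like model of acetonitrile, and eight times out of ten that misses by 0.7 kcal/mol or less; the lower member stays the lower in 107 of 114 pairs that can be ranked; single reaction energies are shifted at least twice as much, 0.6 kcal/mol against 0.3 kcal/mol in the median; the counts compare one setting with the other and give no verdict on the continuum model. The rule, applied to this pair, misses by 0.3 kcal/mol, within the 0.7 kcal/mol allowed; and the 3-methoxyphenyl member keeps the lower reaction energy from the gas phase to the conductor-like model of acetonitrile.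

How often such an estimate holds was counted on some computed cases of the class; for further cases it may hold less often.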